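Question: which bonds change in this step, and how high is its barrier?

As drawn in `O=[S:4]1(=O)[CH2:8][CH:3]=[CH:7][CH:5]=[C:2](c2ccccn2)[CH2:10]1>>O=[S:4]=O.c1ccc([C:2](/[CH:5]=[CH:7]\[CH:3]=[CH2:8])=[CH2:10])nc1`, the sulfur atom S4 carries two oxygen atoms and stands between two methylene carbons, C8 and C10, and a pyridine ring, joined through the carbon next to its nitrogen, sits on C2, the ring carbon bonded to C10.

The step drawn here, read from left to right, is a cheletropic loss of sulfur dioxide from a 2,7-dihydrothiepine 1,1-dioxide to a hexa-1,3,5-triene whose middle double bond is cis along the chain.

The reactant `O=[S:4]1(=O)[CH2:8][CH:3]=[CH:7][CH:5]=[C:2](c2ccccn2)[CH2:10]1` is a seven-membered ring of six carbons and S4, with double bonds C3-C7 and C5-C2 joined through the single bond C7-C5. C3, C7 and C5 each bear one hydrogen, and C2 bears none. Two bonds break: C8-S4 and C10-S4. S4 leaves with its two oxygen atoms as `O=[S:4]=O`. Along the carbon chain, C8-C3 rises to a double bond, C7-C5 rises to a double bond and C2-C10 rises to a double bond, while C3-C7 drops to a single bond and C5-C2 drops to a single bond. What is new in `[CH2:8]=[CH:3]/[CH:7]=[CH:5]\[C:2](=[CH2:10])c1ccccn1` is an open chain of six carbons with three double bonds: C8 and C10 are now methylene ends, each bonded to one carbon, and S4 is bonded to neither.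

One level throughout, B3LYP-D3(BJ)/def2-SVP, gas phase, geometries and harmonic frequencies included; in this class one molecule passes through the saddle point; each barrier is taken from the reactant at its lowest located minimum. At absolute zero the vibrations still hold energy, the zero-point energy; its change up to the saddle point corrects the electronic barrier. -2.7 kcal/mol: that is the correction of this step, whose barrier is 20.0 kcal/mol in electronic energy and 17.3 kcal/mol with zero-point energy. Four in five of 109 counted steps of the class show a correction from -3.0 kcal/mol to -2.5 kcal/mol, median -2.7 kcal/mol; this step's correction lies inside that range. Taking 2.7 kcal/mol off the electronic barrier of each of these steps gave the one with zero-point energy to within 0.3 kcal/mol in at least four cases in five: the margin to keep. On this step the rule predicts 17.3 kcal/mol, the calculation finds 17.3 kcal/mol, 0.0 kcal/mol away, inside the margin. This step's electronic barrier is better taken from ωB97M-V/def2-TZVP, which on the same geometries gives 36.9 kcal/mol.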